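Look at the drawings with me before you touch a number. The diene `[CH2:3]=[CH:7]/[CH:2]=[CH:1]/OC` carries a methoxy group on C1, and the diene `[CH2:3]=[CH:7]/[CH:2]=[CH:1]/C` carries a methyl group on that same atom. The other molecule is `O=C/[CH:5]=[CH:8]/Cl` in both reactions, with an aldehyde group on C5 and a chlorine on C8. Which bonds must form? C3-C5 and C1-C8 form, and a six-membered ring closes. You have changed one group, then, and it sits directly on an atom that gains a bond.

What would you predict from these structures alone? The forecaster reasoned that the aldehyde group would draw electron density out of the carbon-carbon double bond. It expected the oxygen of the methoxy group to raise the filled orbital of the diene much further than the methyl group would. The forecaster concluded that the methoxy member should have the lower barrier, and it guessed a clear gap between the two.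

Barriers are counted from the separated molecules; unless something else is named they are given in electronic energy, in the gas phase, at ωB97M-V/def2-TZVP//B3LYP-D3(BJ)/def2-SVP. The blind forecast that the methoxy member would have the lower barrier does not hold: the barrier in electronic energy above the separated molecules at ωB97M-V/def2-TZVP//B3LYP-D3(BJ)/def2-SVP in the gas phase for the methoxy member, 18.8 kcal/mol, is higher than that for the methyl member, 17.2 kcal/mol. On the size of the gap, the blind forecast of 4.0 kcal/mol for the gap by which the methoxy member would lie below the other, both barriers taken in electronic energy above the separated molecules at ωB97M-V/def2-TZVP//B3LYP-D3(BJ)/def2-SVP in the gas phase, came out 5.6 kcal/mol too large. Set side by side, the barrier in electronic energy above the separated molecules at ωB97M-V/def2-TZVP//B3LYP-D3(BJ)/def2-SVP in the gas phase of the methoxy member lies 1.6 kcal/mol above that of the methyl member.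

Now turn to the two transition states. Take C3-C5 at the end of the diene away from the changed group. C3-C5 at the transition state of the methoxy member, 2.23 Å, is shorter than that bond at the transition state of the methyl member, 2.37 Å. Then look at C1-C8, on the atom that carries the group: the optimised structures have a C1-C8 distance of 2.17 Å at the transition state of the methoxy member and a C1-C8 distance of 2.14 Å at the transition state of the methyl member.

Next come the bond orders: bond orders are Wiberg bond orders in the IAO basis, at B3LYP-D3(BJ)/def2-SVP. How far have the two forming bonds come? The mean share of their change in bond order that the two forming bonds have made at the transition state of the methyl member, 35%, and that at the transition state of the methoxy member, 38%, are about the same. For the position on the path, the transition state is early in both members. How evenly do the two bonds change? The synchronicity at the transition state of the methoxy member, 0.92, is larger than that at the transition state of the methyl member, 0.80.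

Where does the step end? The reaction energy in electronic energy between the separate, relaxed molecules of the two sides at ωB97M-V/def2-TZVP//B3LYP-D3(BJ)/def2-SVP in the gas phase for the methoxy member, -42.1 kcal/mol, is higher than that for the methyl member, -45.1 kcal/mol. A second pair of barriers belongs here, from the method behind the geometries: the barrier in electronic energy above the separated molecules at B3LYP-D3(BJ)/def2-SVP in the gas phase for the methyl member, 10.3 kcal/mol, is lower than that for the methoxy member, 12.4 kcal/mol.

Does the C3-C5 distance go along with the barrier here?

In this pair the lower barrier in electronic energy above the separated molecules at ωB97M-V/def2-TZVP//B3LYP-D3(BJ)/def2-SVP in the gas phase goes with the longer C3-C5 distance at the transition state.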